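What could the forecaster see? Only the drawn structures, the list of bonds that change, and the level and medium of the calculation. The numbers of the calculation were hidden from it.

What do the structures say? The reactant `C[C:7](=[C:9](O)O)/[C:1](C)=[CH:5]\C` carries two carbon-carbon double bonds joined through the single bond between C7 and C1. C9 bears two hydroxyl groups, C7 and C1 bear one methyl group each, and C5 bears a methyl group and a hydrogen. In the product `C[C:7]12[C:9](O)(O)[C:1]1(C)[CH:5]2C` two three-membered rings share the edge between C7 and C1. Between the two pictures C9-C1 forms and C7-C5 forms. C9-C7 drops to a single bond, and C1-C5 drops to a single bond. The four reacting atoms make a ring of four at the saddle point.

How did the forecaster reason toward the look of the transition state? The forecaster reasoned that a closure with four electrons could not form both new bonds in phase in a simple geometry. It reasoned that the diene would have to twist heavily. The forecaster judged the product to be costly in energy, so it expected a transition state close to the product in shape.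

What did it think of the two new bonds? The forecaster thought that the two hydroxyl groups made C9 the more encumbered terminus. It therefore expected the distance from C9 to C1 to be somewhat the greater of the two at the transition state.

And the barrier? The forecaster argued that the reactant would give up all its conjugation, and it argued that the product would be poor in energy. It expected a height of the kind that belongs to thermally forbidden closures.

What does the saddle point look like in the calculation? Its geometry has 1.57 Å for C9-C1 and 2.21 Å for C7-C5 at the transition state. For what comes next, by bond order is meant the Wiberg bond order in the IAO basis, by charge the IAO charge, at B3LYP-D3(BJ)/def2-SVP on the data set's geometries. On the share of change in each new bond: C9-C1 has made 83% of its change in bond order at the transition state, and C7-C5 has made 53% of its change in bond order. The two former double bonds show a bond order of 1.10 for C9-C7 and a bond order of 1.25 for C1-C5. The calculation also gives a synchronicity of 0.78 at the transition state.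

How high is the climb? On the convention: energies are given in electronic energy at B3LYP-D3/TZVP in the gas phase, unless something else is named, and a barrier is counted from the reactant as the data set optimised it on its own. The RGD1 data set gives the energies, at B3LYP-D3/TZVP; ours, on the set's geometries, are the bond orders and charges, at B3LYP-D3(BJ)/def2-SVP; the set assigned the saddle point to this reaction with a trained classifier, and it reports no path followed from it at a DFT level. The calculation gives a barrier in electronic energy at B3LYP-D3/TZVP in the gas phase (above the reactant as the data set optimised it on its own) that comes to 79.1 kcal/mol. Between the two sides it gives a reaction energy in electronic energy at B3LYP-D3/TZVP in the gas phase (between the molecules of the two sides, each as the data set optimised it on its own) that comes to 30.8 kcal/mol. For the way back it gives a 48.3 kcal/mol reverse barrier in electronic energy at B3LYP-D3/TZVP in the gas phase (above the product as the data set optimised it on its own).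

What became of each item? On the position of the saddle point: the blind forecast that the transition state would be late holds: the saddle point is late. On the bond at the carbon with the two hydroxyl groups: the blind forecast of 2.22 Å for C9-C1 at the transition state was 0.65 Å too long. On the other new bond: the forecast of 2.12 Å for C7-C5 was 0.09 Å too short, which counts as a hit. On the height: the blind forecast of 66.0 kcal/mol for the barrier in electronic energy at B3LYP-D3/TZVP in the gas phase (above the reactant as the data set optimised it on its own) was 13.1 kcal/mol too low.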